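The bonds to settle in `CC[S+:3]([CH2:9][CH3:2])[CH-:1]c1cccc(Cl)c1>>[CH2:2]=[CH2:9].CC[S:3][CH2:1]c1cccc(Cl)c1`: H2-C1 has to form, while H2-C2 and C9-S3 have to break. The step drawn here, read from left to right, is an alpha',beta elimination of a free sulfonium ylide over five centres, the ylide carbon taking the beta hydrogen, giving an alkene and a sulfide. The reactant is one molecule carrying two formal charges on directly bonded atoms: plus on S3, minus on C1. S3 holds three carbons: C1, C9 of the ethyl group that reacts, and a methylene of another ethyl group. C1 carries one hydrogen and an aryl ring, a phenyl with chlorine meta to C1. C9 is a methylene bonded to S3 and C2, and C2 is a methyl end with H2 among its three hydrogens. H2 has to pass from C2 to C1, two carbons linked through the chain of C9 and S3. Two molecules come out, neither with a formal charge. One is ethene, where C2-C9 rises to a double bond and each carbon bears two hydrogens. The other is the sulfide, with S3 now neutral and bearing two carbons, and with C1 now a methylene that has gained H2. On geometries from B3LYP-D3(BJ)/def2-SVP throughout: electronic energies in the gas phase, with barriers from the reactant at its lowest located minimum. From B3LYP-D3(BJ)/def2-SVP to ωB97M-V/def2-TZVP this step's barrier goes from 13.1 kcal/mol to 22.5 kcal/mol: by +9.4 kcal/mol. In its class 62 steps are computed alike, median move +9.0 kcal/mol; the middle eight tenths reach from +7.3 kcal/mol to +10.2 kcal/mol: this step lies inside that span. What carries over to a next step computed alike is the barrier at B3LYP-D3(BJ)/def2-SVP plus the class's median, with an allowance of 1.7 kcal/mol, as an estimate of the barrier at ωB97M-V/def2-TZVP: no fewer than eight of ten counted steps lay within the allowance. This step's own barriers, 13.1 kcal/mol at B3LYP-D3(BJ)/def2-SVP and 22.5 kcal/mol at ωB97M-V/def2-TZVP, differ by 9.4 kcal/mol; counting the median in, the sum is 22.1 kcal/mol, the distance 0.4 kcal/mol: within the allowance. None of the 62 steps counted is this step.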